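`Fc1cc(C(=O)[O:4][n:1]2[c:7]([n:5]c3ccccc3c2=O)-[c:9]2[c:6]([CH3:8])ccc[cH:3]2)ccc1`

We begin at the board with the groups around C9-C7, drawn here: `Fc1cc(C(=O)[O:4][n:1]2[c:7]([n:5]c3ccccc3c2=O)-[c:9]2[c:6]([CH3:8])ccc[cH:3]2)ccc1`. Next to the axis, N1 bears an acyloxy oxygen, N5 is bare, C6 bears a methyl group and C3 bears a hydrogen. The moving part is the bond C9-C7, which joins a methyl-bearing benzene ring to the carbon between the ring nitrogens of a quinazolinone. No bond forms or breaks: this is a biaryl-type turn through the plane. We spin the benzene ring about that bond and follow it from one face of the heterocycle to the other. The origin of the geometries and energies is OrbMol v2, which is a neural network potential. In the flat form C6 lines up with N5, and C3 with N1. A second flat form, C6 beside N1, was left out.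

The forecaster saw the drawing and the motion and no number, and began from the flanks of C7: bare N5 on one side, and on the crowded side N1 with its acyloxy oxygen O4. The forecaster reasoned that the methyl group and the oxygen substituent together held the rings far from coplanar at the start, with only weak conjugation pulling toward flatness and the benzoyloxy arm lying roughly perpendicular to the heterocycle. The flat form in question looked like the kinder of the available arrangements, with the methyl group slipping past the lone pair of N5 at little cost, perhaps helped by a faint attraction from H8. The real contest, in the forecaster's reckoning, lay on the other side, where H3 pressed against O4. That contact seemed relievable: the N1-O4 bond could bend out of the plane, the C9-C7 bond could stretch and the exterior angles could splay, while regained conjugation returned a little energy. Summing these contributions and letting the acyloxy arm relax, the forecaster committed to a barrier level with, or slightly above, that of a biaryl carrying a single methyl group beside its axis.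

Now we read the path off the board. The twist of one ring against the other reads 5° at the transition state, against about 70° before the turn and about 60° after the turn. For the twist at the start the guess, 70°, equals what was computed. Where C6 passes N5, H8···N5 closes to 2.45 Å at the saddle, and at the transition state, where C3 meets N1, H3···O4 is down to 2.02 Å. The angle C9-C7-N1 passes from 116° through 124° at the transition state to 117°. C9-C7 goes from 1.49 Å before the turn to 1.50 Å at the transition state and to 1.49 Å after the turn. The torsion C6-C9-C7-N1 measures -174° in the transition structure.

Next we write the energies beside the geometry. The zero is the starting form, with gas-phase electronic energy. Our path tops out at a saddle point 10.9 kcal/mol above the start. The path was traced from a single initial conformer. The guess of 9.0 kcal/mol for the barrier came out 1.9 kcal/mol too low. End minus start comes to 0.0 kcal/mol, and the two count as level. The potential imitates ωB97M-V/def2-TZVPD.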